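How close can somebody come to the barrier and the transition state of `FC(F)(F)[C:9]([CH:6]=[CH2:8])=[CH2:7].N#Cc1cccc([CH:4]=[O:1])c1>>N#Cc1cccc([C@@H:4]2[CH2:7][C:9](C(F)(F)F)=[CH:6][CH2:8][O:1]2)c1` with the structures alone?

Let us begin with what the forecaster could see: the two structures, the bonds that change, the level of theory, the medium and what was asked. It could see no number of the calculation. So start where it started, with the drawing. The step drawn here, read from left to right, is a hetero-Diels-Alder reaction of a diene with a heterodienophile. Partner A is `[CH2:8]=[CH:6][C:9](=[CH2:7])C(F)(F)F`, which bears C6, C7, C8 and C9, and partner B is `N#Cc1cccc([CH:4]=[O:1])c1`, which bears O1 and C4. In partner A, C7 and C8 are the two end carbons of the chain C7, C9, C6, C8, and the trifluoromethyl group sits on C9. In partner B, C4 carries O1 and the aryl ring with its cyano group. Two bonds form, C7-C4 and C8-O1, and a six-membered ring closes. In that ring C9-C6 gains double-bond character, while C7-C9, C6-C8 and C4-O1 each drop to a single bond.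

The forecaster reasoned that both partners would be electron-poor. It reasoned that the trifluoromethyl group on C9 would pull density out of the diene and weaken its ability to donate into the carbonyl. The cyano-substituted ring should lower the energy of the empty orbital of the carbonyl. A poor donor meeting a strong acceptor with no catalyst should make a mismatched pairing, and the forecaster concluded that the barrier would be correspondingly costly.

The forecaster reasoned that C4 would be the electrophilic site and C7 the donating end. It reasoned that C7-C4 should therefore be the more developed of the two new bonds. C8-O1 should trail it because the oxygen would be the less reactive end of the carbonyl and C8 would sit farther from the trifluoromethyl group. The forecaster expected a central transition state, with the diene flattening and the carbonyl lengthening while both forming bonds stayed stretched.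

So much for the reasoning; now to the calculation. The setting, unless another is named: electronic energy, B3LYP-D3(BJ)/def2-TZVP//B3LYP-D3(BJ)/def2-SVP, the gas phase, with a barrier measured from the separated molecules. Start with the frontier orbitals of the two partners: the gap from the HOMO of partner A to the LUMO of partner B at B3LYP-D3(BJ)/def2-SVP, 4.6 eV, is smaller than the gap from the HOMO of partner B to the LUMO of partner A at B3LYP-D3(BJ)/def2-SVP, 6.1 eV. What does it cost to bring the two partners into their shapes at the saddle point, and what comes back from their contact? The 27.6 kcal/mol of electronic energy to distort partner A, the 11.4 kcal/mol of electronic energy to distort partner B and the electronic interaction energy of -21.8 kcal/mol between them add up to the barrier of 17.2 kcal/mol in electronic energy above the separated molecules at B3LYP-D3(BJ)/def2-SVP in the gas phase. For the step itself the calculation gives a barrier of 21.8 kcal/mol in electronic energy above the separated molecules at B3LYP-D3(BJ)/def2-TZVP//B3LYP-D3(BJ)/def2-SVP in the gas phase. The blind forecast of 28.0 kcal/mol for the barrier in electronic energy above the separated molecules at B3LYP-D3(BJ)/def2-TZVP//B3LYP-D3(BJ)/def2-SVP in the gas phase was 6.2 kcal/mol too high. Comparing the two ends of the step, the calculation reports a reaction energy of -19.8 kcal/mol in electronic energy between the separate, relaxed molecules of the two sides at B3LYP-D3(BJ)/def2-TZVP//B3LYP-D3(BJ)/def2-SVP in the gas phase.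

Now the geometry, taking the new bonds one at a time. The optimised structure has C7-C4 measuring 2.11 Å at the transition state. The forecast of 2.10 Å for C7-C4 was 0.01 Å too short, which counts as a hit. For the carbon-oxygen bond the same structure has C8-O1 measuring 1.93 Å. The forecast of 2.30 Å for C8-O1 was 0.37 Å too long. The finished ring has C7-C4 measuring 1.53 Å at the product end of the path and C8-O1 measuring 1.41 Å.

Lengths are one ruler, and bond orders are another, so we need to fix the terms: by bond order is meant the Wiberg bond order in the IAO basis, by charge the IAO charge, at B3LYP-D3(BJ)/def2-SVP. The two forming bonds show a C7-C4 bond order of 0.43 at the transition state and a C8-O1 bond order of 0.43. The old carbonyl bond shows a C4-O1 bond order of 1.41, and the chain of partner A shows a C9-C6 bond order of 1.41 and a C7-C9 bond order of 1.39. Charge moves between the molecules as well: partner A has given up 0.18 e of charge at the transition state, and partner B has taken up 0.18 e of charge at the transition state.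

The transition state is endo, with the reacting atoms in a ring of six. How far has the step come there? The path runs in one stage. At the transition state, C8-O1 and C7-C4 are about equally far along, and the structure has a synchronicity of 0.99 at the transition state. On average the two forming bonds stand at 43% of their change in bond order at the transition state. The blind forecast that the transition state would be central holds: the transition state is central. With the geometries unchanged, a better level, ωB97M-V/def2-TZVP, gives this step a barrier of 23.3 kcal/mol and a reaction energy of -27.8 kcal/mol.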